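The reactant `C[C@@:4]1(C(F)F)[CH2:5][O:9][C:1]1=O` is a lactone drawn as a ring of four atoms, three of them carbon and one oxygen. C4 is a ring carbon that bears a methyl group and a difluoromethyl group, and it is a stereocentre. On one side of it stands C5, a methylene. On the other side stands C1, the carbonyl carbon, which holds the exocyclic oxygen. O9 is the ring oxygen, bonded to C5 and to C1.

What does the reaction do to this ring? The change as drawn is `C[C@@:4]1(C(F)F)[CH2:5][O:9][C:1]1=O>>C[C:4](C(F)F)=[C:1]=O.[CH2:5]=[O:9]`. One molecule gives two: `CC(=C=O)C(F)F`, a ketene, and `C=O`, formaldehyde. All three species are neutral as drawn.

Which bonds have to go? C4-C5 breaks and O9-C1 breaks. These two ring bonds share no atom, so the ring is cut into two pairs of atoms: C4 with C1, and C5 with O9.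

What becomes of the two pairs? C4-C1 rises to a double bond. C1 keeps its double bond to the exocyclic oxygen, so it carries two double bonds in the ketene. C5-O9 rises to a double bond, and the methylene and the ring oxygen leave as formaldehyde. Each of these two double bonds joins a pair of atoms that were already neighbours in the ring.

Where do the substituents end up? The methyl group and the difluoromethyl group stay on C4, which becomes the terminal carbon of the ketene. C4 has three neighbours in the product, and the stereocentre of the reactant is gone. The two hydrogens on C5 stay on that carbon and leave in formaldehyde.

Each number in a solvent rests on single points at the gas-phase geometries, in electronic energy at B3LYP-D3(BJ)/def2-SVP, and is set against the gas phase; the barrier is counted from the minimum at the reactant end of the path; up to 0.5 kcal/mol counts as about the same.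

The calculation finds a barrier of 60.4 kcal/mol in the gas phase.

For acetonitrile, the conductor-like model raises the barrier by 1.8 kcal/mol; SMD raises it by 2.6 kcal/mol.

For toluene, the conductor-like model raises the barrier by 1.0 kcal/mol; SMD raises it by 1.5 kcal/mol.

Acetonitrile leaves the barrier 0.8 kcal/mol above where toluene leaves it, both in the conductor-like model.

Charges are IAO charges.

The labelled atoms are, as drawn, the ring carbon C4, the methylene carbon C5, the ring oxygen O9 and the carbonyl carbon C1; at them C4-C5 and O9-C1 break, while C4-C1 and C5-O9 each rise to a double bond.

Signs aside, the labelled atoms bear 0.20 e more charge at the transition state than at the reactant end of the path.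

In every 100 of the 2,962 steps computed alike whose labelled atoms bear over 0.10 e more charge, signs aside, at the transition state, acetonitrile in the conductor-like model lowers the barrier in 71, raises it in 9 and leaves it about the same in 20: this step belongs to the 9 with the higher barrier; in SMD acetonitrile raises this step's barrier.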